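What could a forecaster know before any calculation? It saw the structures, the bonds that change, the level and the medium. It saw no energy and no length, and those are what have to be established here. The step as drawn is `C(C(F)(F)F)O[C@@]([NH2+:5]CCC)(c1c(C)nc(S)n1Nc1cccc(c1)Cl)[O-:7].c1c[c:6]([nH:9]cc1)=[O:4]>>c1c(cccc1Nn1c(nc(c1[C@]([OH:7])([NH:5]CCC)OCC(F)(F)F)C)S)Cl.c1ccc[c:6]([OH:4])[n:9]1`. The drawing shows a proton relay through 2-pyridone that turns a zwitterionic tetrahedral adduct into the neutral one.

What can be read off the drawing? In the substrate, N5 carries a positive charge and bears H5, while O7, on the neighbouring carbon, carries a negative charge. In the pyridone, the ring atom N9 bears H9, and its neighbour C6 bears O4. Two bonds form, O7-H9 and H5-O4, and two break, N5-H5 and N9-H9. The drawing shows which atoms change partners, but it gives no energy and no distance.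

What must be known to judge the barrier? The forecaster reasoned that the charge-separated adduct would lie very high in energy in the gas phase. It argued that the step should be strongly downhill because the charge separation would disappear. That gain should more than pay for the small tautomer cost in the pyridone. The forecaster pictured a shallow minimum. It concluded that little more than some ring reorganisation would be needed.

And where should H5 stand at the saddle point? The forecaster reasoned that so exergonic a step should have an early transition state with respect to H5. The N5-H5 bond should be stretched only modestly beyond its normal length. H5 should stand some distance from O4. One barrier and two lengths now need numbers.

The neural network potential OrbMol v2 gave energies and structures. Throughout, energies are gas-phase free energy (298 K and 1 atm, low modes treated after Grimme), measured from the path's first minimum; at the reactant end the molecules form one complex.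

How high is the barrier? The calculation returns a barrier of 2.3 kcal/mol. The blind forecast of 2.5 kcal/mol for the barrier turned out 0.2 kcal/mol too high. The start is one located arrangement of the partners, in one conformer, which need not be the lowest.

What of the energy balance between the two sides? Next comes a reaction energy of -1.5 kcal/mol, between the two end minima, the products lying together as one complex. At this level and between these minima, the step is less downhill than the forecaster expected.

Now the bonds, and a word on what their numbers mean. Wiberg bond orders were taken from GFN2-xTB.

Which proton should be examined to begin with? Take H9, the proton drawn on the ring nitrogen. The optimised structures have an N9-H9 separation of 1.05 Å at the reactant end of the path and N9-H9 at 1.34 Å in the transition structure. On the side of O7 they show an O7-H9 separation of 1.16 Å at the saddle and O7-H9 at 1.00 Å at the product end of the path. The bonding around H9 comes out as a bond order of 0.38 for N9-H9 in the transition structure and a bond order of 0.49 for O7-H9.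

What of O4, drawn with a double bond to C6 in the pyridone and a single bond in the product? Here the calculation shows a bond order of 1.38 for O4-C6 at the saddle point.

That leaves H5, the proton the forecast spoke about. Its bonding to its two partners shows a bond order of 0.68 for N5-H5 and a bond order of 0.20 for H5-O4.

What are the distances on the side of N5? The computed structures have N5-H5 of length 1.04 Å at the path's reactant end and N5-H5 at 1.11 Å at the saddle. The forecast of 1.17 Å for N5-H5 turned out 0.06 Å too long. Set against the other breaking bond, N5-H5 at the saddle point, 1.11 Å, is shorter than N9-H9, 1.34 Å.

And what are the distances on the side of O4? The calculation places H5-O4 at 1.00 Å in the path's last minimum and H5-O4 at 1.47 Å at the saddle point. The forecast of 1.40 Å for H5-O4 proved 0.07 Å too short. The potential imitates ωB97M-V/def2-TZVPD. The energy of the saddle point was lowered by three tenths of a kcal/mol, to match DFT on related steps.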